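Start with the groups around the reacting atoms in `[H]/N=C(/C)N[C:8](=O)/[NH+:7]=[C-:2]/C`. C8 is a carbonyl carbon. On one side it carries the nitrogen of an amide-type link that leads on to a carbon bearing a methyl group and an imine nitrogen with its hydrogen. On the other side C8 is bonded to N7, which is drawn with a positive charge and one hydrogen. N7 is double-bonded to C2, and C2 is drawn with a negative charge and a methyl group as its only other neighbour. The charged pair sits right beside the carbonyl carbon.

In the product `[H]/N=C(/C)N[C:8](=O)/[C:2](C)=[N:7]/[H]` the carbonyl carbon has changed partners. C8-C2 forms and C8-N7 breaks, so the acyl group moves from nitrogen to the neighbouring carbon. N7 keeps its hydrogen and ends as the nitrogen of a plain imine, and the formal charges are gone from the drawing. At the saddle point the reacting atoms C8, N7 and C2 make up a ring of three atoms. The distant amidine end of the molecule is drawn the same on both sides of the arrow.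

The saddle point and the minima on both sides of it were optimised at B3LYP-D3(BJ)/def2-SVP; the other two levels are single points on those structures. How high is the climb for this acyl shift, and how much does the number move when the level is changed?

A word on conventions: unless something else is named, an energy here is an electronic energy at B3LYP-D3(BJ)/def2-SVP in the gas phase, and a barrier is counted from the minimum at the reactant end of the path.

The shifts come ahead of the barriers. The second level is taken up at this point: set against B3LYP-D3(BJ)/def2-SVP, B3LYP/def2-SVP//B3LYP-D3(BJ)/def2-SVP moves the barrier, counted from the minimum at the reactant end of the path, by 0.4 kcal/mol, which counts as about the same, both in electronic energy in the gas phase. Then comes the third level: set against B3LYP-D3(BJ)/def2-SVP, M06-2X/def2-TZVP//B3LYP-D3(BJ)/def2-SVP moves the barrier, counted from the minimum at the reactant end of the path, by 0.9 kcal/mol, which counts as about the same, both in electronic energy in the gas phase.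

Now the barriers themselves, in that order of levels: the barrier in electronic energy above the minimum at the reactant end of the path in the gas phase, always with the saddle point and the minima on both sides as optimised at B3LYP-D3(BJ)/def2-SVP, comes to 31.1 kcal/mol at B3LYP-D3(BJ)/def2-SVP, 30.7 kcal/mol at B3LYP/def2-SVP and 30.2 kcal/mol at M06-2X/def2-TZVP.

What about the energy between the two ends of the path? For the acyl shift the calculation finds a reaction energy in electronic energy between the minima at the two ends of the path at B3LYP-D3(BJ)/def2-SVP in the gas phase that comes to -34.2 kcal/mol. The second level yields a reaction energy in electronic energy between the minima at the two ends of the path at B3LYP/def2-SVP//B3LYP-D3(BJ)/def2-SVP in the gas phase that comes to -33.4 kcal/mol. The third level returns a reaction energy in electronic energy between the minima at the two ends of the path at M06-2X/def2-TZVP//B3LYP-D3(BJ)/def2-SVP in the gas phase that comes to -34.3 kcal/mol.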